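`COC[C@]1(C)C[C@:2]2(C)[N:9]=[N:7][C@H:5]1[N:4]=[N:3]2`

C2 carries a methyl group and has a methylene carbon beside it, and C5 carries a hydrogen and has beside it a ring carbon bearing a methyl group and a methoxymethyl group, as the reaction shows: `COC[C@]1(C)C[C@:2]2(C)[N:9]=[N:7][C@H:5]1[N:4]=[N:3]2>>COC[C@]1(C)C[C:2](C)=[N:9][N:7]=[CH:5]1.[N:4]#[N:3]`.

As drawn, from left to right, this step is a retro-Diels-Alder loss of dinitrogen from the bicyclic adduct of an azine and an alkene.

The left side is one molecule, `COC[C@]1(C)C[C@:2]2(C)[N:9]=[N:7][C@H:5]1[N:4]=[N:3]2`, a cage of two bridgehead carbons, C2 and C5, joined by three bridges of two atoms each. One bridge is the nitrogen pair N3 and N4, a second is the nitrogen pair N9 and N7, and the third is the methylene carbon with the substituted ring carbon. Each nitrogen pair is drawn with a double bond, and none of the four nitrogens carries a substituent. The right side holds two molecules. One is dinitrogen, `[N:4]#[N:3]`, made of N3 and N4. The other is `COC[C@@]1(C)[CH:5]=[N:7][N:9]=[C:2](C)C1`, a single ring of six atoms with two neighbouring nitrogens. C2-N3 and N4-C5 are the two bonds that break, and both are gone on the product side. No pair of atoms that stood apart on the left is joined on the right. In the ring product, C2-N9 rises to a double bond, C5-N7 rises to a double bond and N7-N9 drops to a single bond. N3-N4, drawn double on the left, is the triple bond on the right.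

One set of geometries, optimised at B3LYP-D3(BJ)/def2-SVP, serves both levels; electronic energies in the gas phase are used throughout; a reaction energy is the difference between the separate, relaxed molecules of the two sides. For this step the calculation gives a reaction energy of -32.6 kcal/mol at B3LYP-D3(BJ)/def2-SVP and of -38.2 kcal/mol at B3LYP-D3(BJ)/def2-TZVP; that is a shift of -5.6 kcal/mol. Within the class, over 538 counted steps, the shift has its median at -5.9 kcal/mol; -6.4 kcal/mol to -5.3 kcal/mol holds eight of ten; this step is among those counted and lies inside that span. As to a further step of the class, take 5.9 kcal/mol off the value at B3LYP-D3(BJ)/def2-SVP, and the result estimates that step's reaction energy at B3LYP-D3(BJ)/def2-TZVP, usually to within 0.6 kcal/mol, as far as that span reaches from the median; what the margin covers is the shift's spread among the counted steps, not the error of either level. For this step the rule yields -32.6 kcal/mol less 5.9 kcal/mol, that is -38.5 kcal/mol, against -38.2 kcal/mol at B3LYP-D3(BJ)/def2-TZVP; the difference, 0.3 kcal/mol, is inside the margin.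

How often such an estimate holds was counted on some computed cases of the class; for further cases it may hold less often.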